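What the forecaster could see were the structures and the bond that changes; what it could not see was any number from the calculation. The step as drawn is this: `[c:8]12[cH:4][cH:2]ccc1C[C@@H](N2C(=O)[C@H](C)NC(OC(C)(C)C)=O)C(=O)Nc1cc(Cl)cc(Cl)c1.[CH3:7]>>C1[C@H](C(=O)Nc2cc(Cl)cc(Cl)c2)N(C([C@H](C)NC(=O)OC(C)(C)C)=O)[C:8]2C1=CC=[CH:2][C@H:4]2[CH3:7]`. The substrate is a benzene ring fused to a five-membered ring that holds a nitrogen, and that nitrogen carries an acyl group. C8 is the benzene carbon bonded to the nitrogen, C4 is the neighbouring carbon with a hydrogen on it, and C2 is the next carbon round the ring. C7 is the carbon of the methyl radical. C4-C7 forms. C8-C4 becomes single in the drawn product, and C4-C2 becomes a single bond too. The change drawn is an addition of a small carbon radical to a ring carbon of a six-membered aromatic ring.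

The forecaster reasoned that the addition should carry a barrier because the ring would begin to lose its aromatic stabilisation on the climb. It judged that plain benzene would serve as the yardstick. The forecaster expected the lone pair of the amide nitrogen to help the developing radical at C8, though the acyl group would tie that lone pair up in part. Attack from the open side was expected to avoid most of the hindrance from the acyl group. The forecaster assumed that attraction between the methyl radical and this large substrate would help slightly. It concluded that the barrier should come out a little under the benzene value. For the new bond, the forecaster reasoned that a moderately exothermic step should have an early transition state with C4-C7 long.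

Turning to the calculation, gas-phase electronic energy is meant, measured from the isolated molecules. A neural network potential named OrbMol v2 provided coordinates and energies.

For this addition the calculation arrives at a barrier of 9.6 kcal/mol. The blind guess of 8.0 kcal/mol for the barrier lies 1.6 kcal/mol under the calculated value. The step as a whole comes with a -16.5 kcal/mol reaction energy, between the isolated, relaxed molecules of the two sides. The barrier rests on a single starting conformer.

Now the ring around the attacked carbon, with the three structures set side by side. The bond toward the nitrogen-bearing carbon shows a C8-C4 length of 1.38 Å at the start of the path, a C8-C4 distance of 1.41 Å in the transition structure and a C8-C4 distance of 1.49 Å at the end of the path. Its neighbour on the other side shows C4-C2 of length 1.39 Å at the reactant end of the path, a C4-C2 distance of 1.42 Å in the transition structure and a C4-C2 distance of 1.50 Å at the product end.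

That leaves the bond that forms. The optimised structures have C4-C7 at 1.54 Å at the product end of the path and a C4-C7 distance of 2.18 Å in the transition state. The guess of 2.29 Å for C4-C7 is 0.11 Å longer than the calculated value. The potential was built to copy ωB97M-V/def2-TZVPD. To agree with DFT on similar steps, the energy of the separated reactants was raised by four tenths of a kcal/mol.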